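Let us put the step on the board: `c1(ccc(cc1)/[N:2]=[CH:6]\c1ccc(s1)-c1ccc(Cl)cc1)F.[CH:10](=[CH:5]/C)/[N:3]1CCC[C@H]1[C:8](=O)[OH:9]>>[NH:2](c1ccc(cc1)F)[C@H:6](c1ccc(s1)-c1ccc(Cl)cc1)[C@H:5](/[CH:10]=[N+:3]1/[C@@H](CCC1)[C:8](=O)[O-:9])C`. In the substrate, N2 carries a fluorophenyl ring, and C6, its double-bond partner, carries a thiophene ring that bears a chlorophenyl group. In the propanal proline enamine, C5 carries a methyl group and is double-bonded to C10, C10 is bonded to N3, and N3 belongs to the proline ring, whose carboxylic acid group holds H9 on O9. Comparing the two sides, C6-C5 is a new bond, N2-H9 is a new bond, and H9-O9 breaks. C10-C5 turns into a single bond, N3-C10 becomes double, and N2-C6 drops to a single bond. In the product, N3 bears a positive charge and O9 a negative one. As drawn, the step is an addition of a proline enamine to an imine.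

How high is the saddle point of this step? And what becomes of that number when we change the kind of energy, or the zero of the count?

Before any number, we fix the setting: gas-phase electronic energy, with barriers measured from the separated molecules, save where noted. The origin of both geometries and energies is a neural network potential named OrbMol v2. The calculation places the saddle point at a barrier of 10.7 kcal/mol, in electronic energy, above the separated molecules. The path was traced from one initial conformer.

Now we turn to free energy. The treatment of low modes after Grimme gives each vibration an entropy between that of a harmonic oscillator and that of a free rotor, closer to the rotor the softer the vibration, while zero-point energy and enthalpy stay harmonic. The barrier from the separate molecules rises by 16.0 kcal/mol when free energy (1 atm, 298 K, Grimme's treatment of low modes) replaces electronic energy. The saddle point then stands at a barrier of 26.7 kcal/mol, in free energy, above the separate molecules.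

What about the zero of the count? The electronic barrier is 13.3 kcal/mol higher from the two partners' complex than from the isolated molecules. We write this entry as a barrier of 24.0 kcal/mol, in electronic energy, above the partners' complex. Its free-energy counterpart is a barrier of 24.9 kcal/mol, in free energy, above the partners' complex.

What of the product side? This step has a reaction energy of 5.1 kcal/mol, in electronic energy, between the two end minima (counted from the reactants' complex, not from the separate molecules). The potential aims to copy ωB97M-V/def2-TZVPD. To match DFT on steps of this kind, the energy of the saddle point was lowered by three tenths of a kcal/mol. Zero-point energy is left out of the electronic energies, and a hydrogen moves in this step.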